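Question: which bonds change in the step `C=C[C:4]#[N+:1][O-:9].C/[N:6]=[CH:5]/CC(F)(F)F>>C=C[C:4]1=[N:1][O:9][C@@H:5](CC(F)(F)F)[N:6]1C`, and how high is its barrier?

The ring in which the bonds change holds five atoms: C4, N1, O9, C5 and N6. The step drawn here, read from left to right, is a 1,3-dipolar cycloaddition of a nitrile oxide to an imine. Partner A is `C=C[C:4]#[N+:1][O-:9]`, which bears N1, C4 and O9, and partner B is `C/[N:6]=[CH:5]/CC(F)(F)F`, which bears C5 and N6. Reading the drawing around this ring, N1 carries a formal positive charge and O9 a formal negative charge in partner A, and C4 bears the vinyl group. In partner B, N6 bears the methyl group and C5 bears the trifluoroethyl group. Two bonds form, C4-N6 and O9-C5, and they close the ring. N6-C5 drops to a single bond. C4-N1 is drawn as a triple bond in partner A and as a double bond in the product.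

How long are the two new bonds at the transition state, and how far has each come? Which partner gives up electrons? What does it cost to bend each partner into shape?

The optimised transition state has C4-N6 at 2.04 Å and O9-C5 at 2.45 Å at the transition state, and it carries a single imaginary frequency of 381i cm-1. Set beside these stand C4-N6 measuring 1.40 Å at the product end of the path and O9-C5 measuring 1.43 Å. For how far each bond has come, a convention is needed: charges are IAO charges and bond orders are Wiberg bond orders in the IAO basis, at B3LYP-D3(BJ)/def2-SVP. Counted that way, C4-N6 has made 29% of its change in bond order at the transition state, and O9-C5 has made 16% of its change in bond order. As for the sequence, along the path C4-N6 changes before O9-C5. The path runs in two stages through a single transition state, with no minimum between them. As to where it lies between reactant and product, this is an early transition state. Electrons move between the partners in this structure: partner B has given up 0.08 e of charge at the transition state, and partner A has taken up 0.08 e of charge at the transition state.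

Energies come next. What follows is free energy (low modes after Grimme, 1 M) at ωB97M-V/def2-TZVP on geometries from B3LYP-D3(BJ)/def2-SVP in the gas phase wherever nothing else is named, with each barrier counted from the complex of the two partners. The price of bending each partner into shape is the next item, with the interaction between the distorted partners beside it. The 18.6 kcal/mol of electronic energy to distort partner A, the 3.3 kcal/mol of electronic energy to distort partner B and the electronic interaction energy of -17.3 kcal/mol between them add up to the barrier of 4.6 kcal/mol in electronic energy above the separated molecules at B3LYP-D3(BJ)/def2-SVP in the gas phase. Now the height of the step, the quantity that the question asks for. The calculation gives a 16.8 kcal/mol barrier in free energy (low modes after Grimme, 1 M) above the complex of the two partners at ωB97M-V/def2-TZVP//B3LYP-D3(BJ)/def2-SVP in the gas phase. The path closes at the product with a -32.7 kcal/mol reaction energy in free energy (low modes after Grimme, 1 M) between the minima at the two ends of the path at ωB97M-V/def2-TZVP//B3LYP-D3(BJ)/def2-SVP in the gas phase.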